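Which bonds change in `C[N:6]=[N+:5]=[N-:7].C[C:8]#[C:4]c1ccc(F)cc1>>C[n:6]1[n:5][n:7][c:8](C)[c:4]1-c1ccc(F)cc1`, and what can be said of its barrier?

The step drawn here, read from left to right, is a 1,3-dipolar cycloaddition of an azide to an alkyne.

Two bonds have to be made, N6-C4 and N7-C8, and no bond has to be broken. The azide is methyl azide: N6 carries the methyl group, N5 is the central nitrogen with the formal plus charge, and N7 is the terminal nitrogen with the formal minus charge. The alkyne has two different ends. C4 carries a phenyl ring with a fluorine para to the alkyne, and C8 carries a methyl group. The product is a neutral triazole whose ring runs N6, N5, N7, C8, C4, with the formal charges of the azide gone. N6-N5, drawn double in the azide, and its neighbour N5-N7 are ring bonds there. C4-C8, drawn triple in the alkyne, is the ring bond between the two substituted carbons.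

Each barrier stands above the separated molecules; the level is B3LYP-D3(BJ)/def2-SVP throughout, and the kind of energy is electronic; every structure stays as optimised in the gas phase; a solvent model changes the energy alone.

This step's barrier stands at 17.6 kcal/mol in a conductor-like polarizable continuum model of acetonitrile and at 17.0 kcal/mol in the SMD (solvation model based on density) continuum model of acetonitrile, a shift of -0.6 kcal/mol with the change of model.

Across the 465 steps counted in this class, this change of model moves the barrier by -1.1 kcal/mol in the median; -1.3 kcal/mol to -0.8 kcal/mol covers eight of ten steps; this step is one of the counted; it lies above that span.

Where a further step of this class comes in, the barrier in the conductor-like model of acetonitrile less 1.1 kcal/mol serves as the estimate of the one in the SMD model of acetonitrile, plus or minus 0.3 kcal/mol (so far does the span reach from its median); the margin takes up the spread of the shift: how near a continuum model comes to a real solvent is another matter.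

On the present step 17.6 kcal/mol less 1.1 kcal/mol comes out at 16.5 kcal/mol, and the calculation in the SMD model of acetonitrile has 17.0 kcal/mol, so that 0.5 kcal/mol lies between the two, outside the margin; the barrier in the conductor-like model of acetonitrile, left as it is, lies 0.6 kcal/mol from the value computed in the SMD model of acetonitrile.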